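Bonds to make and break, read off this drawing: `N#C[C:2]1=[CH:7][C@H:9]([SiH3:1])[CH:4]=[CH:6]1>>N#C[C:2]1=[CH:6][C@@H:4]([SiH3:1])[CH:9]=[CH:7]1`. Si1-C9 breaks. Si1-C4 forms. I write that down as settled. The ring has five carbon atoms, and the cyano group stays on C2 on both sides. Now the ring bonds. C9-C7 rises to a double bond. C6-C2 rises to a double bond. C4-C6 drops to a single bond. C2-C7 drops to a single bond. That is my bookkeeping, and I move on.

The step drawn here, read from left to right, is a [1,5]-sigmatropic shift of a silyl group around a cyclopentadiene ring. The two sides of this step are mirror images of one molecule, which a drawing without stereo marks does not show: the step is degenerate.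

How high is the saddle point between the two sides? Which number do I call the barrier? How far does that number travel from one kind of energy to the next? Where does the path end? I take these in turn.

Before any energy, I fix my terms: here the level is ωB97M-V/def2-TZVP//B3LYP-D3(BJ)/def2-SVP in the gas phase, energies are told in electronic energy and a barrier is measured from the reactant at its lowest located minimum, save where something else is named. I begin at the bottom of the ladder, where the calculation gives a barrier of 12.0 kcal/mol at ωB97M-V/def2-TZVP//B3LYP-D3(BJ)/def2-SVP in the gas phase, in electronic energy, above the reactant at its lowest located minimum. Next on my ladder is zero-point energy, and I note a barrier of 11.8 kcal/mol at ωB97M-V/def2-TZVP//B3LYP-D3(BJ)/def2-SVP in the gas phase, in electronic energy with zero-point energy, above the reactant at its lowest located minimum. Enthalpy comes next, and I write down a barrier of 11.4 kcal/mol at ωB97M-V/def2-TZVP//B3LYP-D3(BJ)/def2-SVP in the gas phase, in enthalpy, above the reactant at its lowest located minimum.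

Now I pin down one term. The next rung is the quantity that enters the rate through transition-state theory, the thermodynamic price of reaching the saddle point from the reactant.

For this step I note a barrier of 12.5 kcal/mol at ωB97M-V/def2-TZVP//B3LYP-D3(BJ)/def2-SVP in the gas phase, in free energy (harmonic, 1 atm), above the reactant at its lowest located minimum. At B3LYP-D3(BJ)/def2-SVP in the gas phase, free energy (harmonic, 1 atm) in place of electronic energy moves the barrier, counted from the reactant at its lowest located minimum, by 0.5 kcal/mol: the two values count as about the same. I turn to the low modes and take a barrier of 12.4 kcal/mol at ωB97M-V/def2-TZVP//B3LYP-D3(BJ)/def2-SVP in the gas phase, in free energy (low modes after Grimme, 1 atm), above the reactant at its lowest located minimum. The standard state remains on my list. I write down a barrier of 12.5 kcal/mol at ωB97M-V/def2-TZVP//B3LYP-D3(BJ)/def2-SVP in the gas phase, in free energy (harmonic, 1 M), above the reactant at its lowest located minimum. Its partner is a barrier of 12.4 kcal/mol at ωB97M-V/def2-TZVP//B3LYP-D3(BJ)/def2-SVP in the gas phase, in free energy (low modes after Grimme, 1 M), above the reactant at its lowest located minimum.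

That leaves the end of the path. The step ends with a reaction energy of 0.0 kcal/mol at B3LYP-D3(BJ)/def2-SVP in the gas phase, in electronic energy, between the minima at the two ends of the path. The path closes on a reaction energy of 0.0 kcal/mol at ωB97M-V/def2-TZVP//B3LYP-D3(BJ)/def2-SVP in the gas phase, in electronic energy, between the minima at the two ends of the path.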